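`CC(C)C[C:5]1([N+:2](=[O:7])[O-:1])CC[CH2:8]1`

A: The reactant holds a four-membered carbon ring. One ring carbon, C5, carries the nitro group through N2 and also an isobutyl group. C5 has no hydrogen of its own. In the nitro group, O1 is drawn with a single bond to N2 and O7 with a double bond.

B: And what sits next to C5?

A: C8, a ring methylene that bears H8. The remaining ring carbons are methylene groups as well. Follow the atoms from H8: C8, then C5, then N2, then O1.

B: Show me the step as drawn.

A: It runs `CC(C)C[C:5]1([N+:2](=[O:7])[O-:1])CC[CH2:8]1>>CC(C)C[C:5]1=[CH:8]CC1.[N:2](=[O:7])[OH:1]`. The step drawn here, read from left to right, is a five-centre loss of nitrous acid from a nitroalkane.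

B: Which bonds does the drawing change?

A: H8-O1 forms, H8-C8 breaks and C5-N2 breaks. C8-C5 rises to a double bond. The hydrocarbon on the right keeps the four-membered ring and the isobutyl group. The other product holds N2, O1, O7 and H8.

B: On what terms do we read the numbers along the path?

A: Here energies are given in electronic energy at B3LYP-D3(BJ)/def2-SVP in the gas phase and a barrier is counted from the minimum at the reactant end of the path, unless something else is named. Also, the charges are IAO charges and the bond orders are of Wiberg's kind, in the IAO basis.

B: Look at H8, C8 and the bond C5-N2 near the start of the stretch.

A: 2% into the stretch of the path in which the bonds change, the electronic energy at B3LYP-D3(BJ)/def2-SVP in the gas phase stands at 8.4 kcal/mol above the minimum at the reactant end of the path; H8-O1 is 2.16 Å long (bond order 0.02), H8-C8 is 1.10 Å long (0.93), C5-N2 is 1.70 Å long (0.74).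

B: Where does the transition state lie?

A: The transition state lies at 80% of the stretch of the path in which the bonds change.

B: How high does it stand?

A: The calculation gives a 44.4 kcal/mol barrier above the minimum at the reactant end of the path, in electronic energy at B3LYP-D3(BJ)/def2-SVP in the gas phase. Beside it stands a 47.2 kcal/mol barrier above the minimum at the reactant end of the path, in electronic energy at ωB97M-V/def2-TZVP//B3LYP-D3(BJ)/def2-SVP in the gas phase.

B: How far have the three changing bonds come there?

A: Early or late is judged here by the bond orders: on average the three forming and breaking bonds have come 62% of their way at the transition state (early under 40%, late over 60%), which makes it late; the place on the way, in per cent of the stretch, is a second measure.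

B: Do H8-C8 and H8-O1 change together or one after the other?

A: Along the path H8-C8 and H8-O1 change together.

B: And C5-N2, where on the stretch does it make its change?

A: C5-N2 has made half of its change by 57% of the stretch of the path in which the bonds change. Along the path the bonds change in one stage.

B: Turn to H8-O1, H8-C8 and C5-N2 once more, at the close of the stretch.

A: 100% into the stretch of the path in which the bonds change, the electronic energy at B3LYP-D3(BJ)/def2-SVP in the gas phase stands at 33.0 kcal/mol above the minimum at the reactant end of the path; H8-O1 is 0.99 Å long (bond order 0.75), H8-C8 is 1.81 Å long (0.08), C5-N2 is 2.41 Å long (0.04). The point at 100% of that stretch is not the path's end: its energy stands 12.6 kcal/mol above the minimum at the product end of the path. The step carries a reaction energy of 20.4 kcal/mol between the minima at the two ends of the path, in electronic energy at B3LYP-D3(BJ)/def2-SVP in the gas phase.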